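The ring of atoms in which the bonds change is the thing to read off this reaction: `N#CC[N:1]=[N+:9]=[N-:6].CO[CH:8]=[CH2:5]>>CO[C@@H:8]1[N:1](CC#N)[N:9]=[N:6][CH2:5]1`. At the saddle point the reacting atoms form a ring of five: N1, N9 and N6 from the azide chain, C8 and C5 from the vinyl ether.

Start with the azide and walk along its chain. N1 carries the cyanomethyl group, N9 in the middle carries the formal plus charge, and N6 at the end carries the formal minus charge and no substituent. The cyano group stands at the far end of that methylene and is drawn unchanged in the product.

Now the other partner. C8 carries one hydrogen and the methoxy group, and C5 is the bare methylene end.

Which end of the azide meets which carbon? The drawn product answers that: N1 is bonded to C8, and N6 is bonded to C5. The nitrogen with the substituent and the carbon with the methoxy group are neighbours in the product.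

Look at the product as a whole. As drawn it is a ring of five atoms, three nitrogens in a row and two carbons. N1 has three single bonds, to C8, to N9 and to the cyanomethyl group. N9-N6 is drawn as a double bond in the azide and again in the product. The formal charges of the azide are absent from the product, and C8 is drawn with a defined configuration. No atom is lost on the way from the two partners to the product.

No structure was relaxed in a solvent: each number there rests on single points at the gas-phase geometries and is set against the gas phase; energies are electronic, at B3LYP-D3(BJ)/def2-SVP, the barrier counted from the complex of the two partners; 0.5 kcal/mol or less counts as about the same.

The calculation gives this step a barrier of 18.6 kcal/mol in the gas phase.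

With the conductor-like model, acetonitrile lowers the barrier by 0.6 kcal/mol; toluene lowers it by 0.3 kcal/mol: the second counts as about the same as in the gas phase.

With SMD, acetonitrile lowers the barrier by 2.2 kcal/mol; toluene lowers it by 2.1 kcal/mol.

Between the conductor-like model and SMD the barrier differs most for toluene: by 1.8 kcal/mol, SMD's being the lower.

By charge is meant the IAO charge.

The labelled atoms are, as drawn, N1, N9 and N6 of the azide chain and C8 and C5 of the vinyl ether: N1-C8 and N6-C5 form, N1-N9 drops to a single bond, and C8-C5 drops to a single bond.

At the transition state the labelled atoms bear 0.20 e less charge, signs aside, than at the reactant end of the path.

In every 100 steps computed alike whose labelled atoms bear over 0.10 e less charge, signs aside, at the transition state, acetonitrile in the conductor-like model lowers the barrier in 31, raises it in 33 and leaves it about the same in 36: this step belongs to the 31 with the lower barrier; in SMD acetonitrile lowers this step's barrier.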